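Question: for the step `COc1ccccc1[B:2](C)[CH2:7][C:9]#[N:4]>>COc1ccccc1[B:2](C)[N:4]=[C:9]=[CH2:7]`, how high is the barrier, and how far does that number differ from one level of theory to another on a single set of optimised structures?

The bond B2-N4 has to form and the bond B2-C7 has to break. In the reactant the chain runs from B2 through C7 and C9 to N4, and N4 is a terminal nitrile nitrogen with no other neighbour. In the product the same atoms run from C7 through C9 and N4 to B2, and C7 is a terminal methylene carbon. C7-C9 rises to a double bond. C9-N4 is drawn triple on the left and double on the right. B2 keeps its methyl group and its benzene ring with the methoxy group throughout. As drawn, from left to right, this step is a 1,3 shift of boron from carbon to nitrogen in alpha-boryl nitriles.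

The saddle point and the minima on both sides were optimised at B3LYP-D3(BJ)/def2-SVP, and every other level is a single point on those structures. Two questions are open. How high does the saddle point stand above the reactant at each level? Does the reaction energy keep its sign across all four levels?

The setting, unless another is named: electronic energy, B3LYP-D3(BJ)/def2-SVP, the gas phase, with a barrier measured from the reactant at its lowest located minimum. The optimised structures themselves come with a barrier that comes to 29.3 kcal/mol in electronic energy above the reactant at its lowest located minimum at B3LYP-D3(BJ)/def2-SVP in the gas phase. The same functional with another basis set yields a barrier that comes to 30.8 kcal/mol in electronic energy above the reactant at its lowest located minimum at B3LYP-D3(BJ)/def2-TZVP//B3LYP-D3(BJ)/def2-SVP in the gas phase. Another functional brings a barrier that comes to 28.8 kcal/mol in electronic energy above the reactant at its lowest located minimum at ωB97M-V/def2-TZVP//B3LYP-D3(BJ)/def2-SVP in the gas phase. A level that differs in both functional and basis set gives a barrier that comes to 30.9 kcal/mol in electronic energy above the reactant at its lowest located minimum at ωB97X-D/6-311+G(d,p)//B3LYP-D3(BJ)/def2-SVP in the gas phase.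

Now the two ends of the path. The optimised minima have a reaction energy of -4.4 kcal/mol in electronic energy between the reactant and the product, each at its lowest located minimum at B3LYP-D3(BJ)/def2-SVP in the gas phase. The first single point yields a reaction energy of -2.0 kcal/mol in electronic energy between the reactant and the product, each at its lowest located minimum at B3LYP-D3(BJ)/def2-TZVP//B3LYP-D3(BJ)/def2-SVP in the gas phase. The second brings a reaction energy of 2.7 kcal/mol in electronic energy between the reactant and the product, each at its lowest located minimum at ωB97M-V/def2-TZVP//B3LYP-D3(BJ)/def2-SVP in the gas phase. The third gives a reaction energy of 3.1 kcal/mol in electronic energy between the reactant and the product, each at its lowest located minimum at ωB97X-D/6-311+G(d,p)//B3LYP-D3(BJ)/def2-SVP in the gas phase.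

How far does each single-point barrier lie from the barrier of the level that supplied the structures? Taking the levels in the same sequence, set against B3LYP-D3(BJ)/def2-SVP, B3LYP-D3(BJ)/def2-TZVP//B3LYP-D3(BJ)/def2-SVP raises the barrier, counted from the reactant at its lowest located minimum, by 1.5 kcal/mol; both barriers are in electronic energy in the gas phase. For the second single point, set against B3LYP-D3(BJ)/def2-SVP, ωB97M-V/def2-TZVP//B3LYP-D3(BJ)/def2-SVP moves the barrier, counted from the reactant at its lowest located minimum, by 0.5 kcal/mol: the two values count as about the same; both barriers are in electronic energy in the gas phase. For the third, set against B3LYP-D3(BJ)/def2-SVP, ωB97X-D/6-311+G(d,p)//B3LYP-D3(BJ)/def2-SVP raises the barrier, counted from the reactant at its lowest located minimum, by 1.6 kcal/mol; both barriers are in electronic energy in the gas phase.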